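What happens in this step at the carbonyl carbon, and how large is its barrier?

Start from the drawing, `[H]/N=[C:6](\N)[C:9](=[O:7])/[C:5](N)=N\O>>[O+:7]#[C-:9].[H]/N=[C:6](N)/[C:5](N)=N\O`. The carbonyl carbon C9 carries O7 by a double bond and stands between two carbons. C6, on one side, bears an amino group and a double bond to a nitrogen with a hydrogen on it. C5, on the other side, bears an amino group and a double bond to a nitrogen with a hydroxyl group on it. A carbon-carbon bond forms, two carbon-carbon bonds break and a carbon-oxygen double bond becomes a triple bond: this step and the other members of its class, steps that start from one molecule, taken from two public data sets and computed anew, share this pattern of bonds. The sorting looks at the changing bonds and at which of them share an atom, at nothing beyond in the molecule; the members hold up to 10 non-hydrogen atoms.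

The reactant is one open chain, with no ring as drawn, and C5 and C6 are linked through C9 alone. C9 is the atom shared by the two bonds that break, C9-C5 and C9-C6, and O7 is its only other neighbour. The bond that forms, C5-C6, joins the two flanking carbons directly. At the saddle point C5, C6 and C9 form a three-membered ring, and O7 lies outside it.

Two molecules result. One is carbon monoxide, made of C9 and O7 alone, with a triple bond between them and formal charges as drawn: plus on O7, minus on C9. In the other, C5-C6 is the new bond, and each of these two carbons now has the other as its carbon neighbour in place of C9.

The two barriers are taken from the minimum at the reactant end of the path; one level serves throughout, B3LYP-D3(BJ)/def2-SVP, for geometries and harmonic frequencies too; free energies are for an ideal gas at 1 atm, 298.15 K; in this class one molecule passes through the saddle point. A free energy of activation holds more than the electronic barrier: the changes in zero-point energy and thermal enthalpy, and the entropy change times minus the temperature. In electronic energy the barrier is 78.5 kcal/mol, in free energy 75.1 kcal/mol: this step's correction comes to -3.4 kcal/mol. Taken alone the entropy term amounts to -0.2 kcal/mol; with one molecule, translation is kept and rotation nearly so, and what changes is vibration. 36 of this class's steps give a median correction of -3.1 kcal/mol; their middle four fifths span -4.4 kcal/mol to -2.2 kcal/mol; the step told here lies inside that range. To estimate a further step of this class, take 3.1 kcal/mol off its electronic barrier and expect to be within 1.3 kcal/mol, as for at least four in five counted steps. What the median correction gives here, 75.4 kcal/mol, misses the computed 75.1 kcal/mol by 0.3 kcal/mol: inside the margin.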